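`CO[CH2:6][C@@H:7](C)[O:5][CH:2]=[O:4]>>CO/[CH:6]=[CH:7]\C.[O:5]=[CH:2][OH:4]`

`CC(C)[CH2:6][C@@H:7](C)[O:5][CH:2]=[O:4]>>CC(C)/[CH:6]=[CH:7]\C.[O:5]=[CH:2][OH:4]`

The pair shown is made of two reactions of a single class: from left to right as drawn, an ester pyrolysis (syn elimination of an acid from a carboxylic or carbonic ester) each time.

The methoxymethyl member and the isobutyl member each have one formate ester on the left-hand side and two molecules on the right-hand side: an alkene and formic acid. In the ester, O5 links C7 to the formyl carbon C2, and C2 carries a double bond to O4. H6-C6 breaks and C7-O5 breaks. H6-O4 forms, C6-C7 rises to a double bond, O5-C2 rises to a double bond, and C2-O4 drops to a single bond. The changed group stands on C7: methoxymethyl in the methoxymethyl member, isobutyl in the isobutyl member. C6 belongs to that group, and its bonds change. The part that differs sits directly on C6: a methoxy group in the methoxymethyl member, an isopropyl group in the isobutyl member. On the right-hand side it stands on C6 of the alkene, and formic acid holds none of it.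

The four numbers rest on the structures optimised at B3LYP-D3(BJ)/def2-SVP, on which the harmonic frequencies are computed at the same level; one definition serves both members: right-hand side less left-hand side, taken between the separate, relaxed molecules of the two sides; reaction energies are ranked with their signs, the more negative being the lower, and not ranked at 1.0 kcal/mol or less apart; neither the level nor the medium changes: each number is a reaction energy at B3LYP-D3(BJ)/def2-SVP in the gas phase; free energy is meant at 298.15 K, with each molecule as an ideal gas at 1 atm; both reactions split one molecule into two; the entropy gained with the new free motion enters only the free energy, with a minus sign. The methoxymethyl member has a reaction energy of 18.1 kcal/mol in electronic energy, the isobutyl member one of 22.4 kcal/mol; the difference comes to 4.3 kcal/mol, and the lower value belongs to the methoxymethyl member. The reaction energies in free energy are 1.7 kcal/mol (the methoxymethyl member) and 6.7 kcal/mol (the isobutyl member), so that the methoxymethyl member lies 5.0 kcal/mol lower. Subtracting the methoxymethyl member's reaction energy from the isobutyl member's gives the energy of a formal exchange: the isobutyl member's reaction forwards, the methoxymethyl member's backwards. On going from electronic energy to free energy the reaction energy of the methoxymethyl member shifts by -16.4 kcal/mol, the one of the isobutyl member by -15.7 kcal/mol; the difference between the two changes by 0.7 kcal/mol, from +4.3 kcal/mol to +5.0 kcal/mol. The count for this class covers 156 pairs built from 168 reactions: a reaction energy shifts by 14.8 kcal/mol in the median, a difference by 0.5 kcal/mol (sizes only); eight in ten differences change by 1.0 kcal/mol at most; a lower member can be named in electronic energy in 87 pairs: in free energy the same member is lower in 72, the other in none, and the call is too close in 15; that count includes this pair. Given a further pair from this class, take the difference as it stands in electronic energy and use that value in free energy: eight pairs out of ten stay within 1.0 kcal/mol; the lower member stays the lower in 72 of 87 pairs that can be ranked; single reaction energies are shifted at least twice as much, 14.8 kcal/mol against 0.5 kcal/mol in the median; the accuracy of the harmonic treatment is not what these counts test. The rule, applied to this pair, misses by 0.7 kcal/mol, within the 1.0 kcal/mol allowed; the methoxymethyl member stays the lower member, in electronic energy and in free energy.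

How often such an estimate holds was counted on some computed cases of the class; for further cases it may hold less often.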